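What did the forecaster have to go on? It had the two drawn molecules, the list of bonds that change, the method and the question. It had no geometry, no energy and no charge from any calculation.

The structures themselves are quickly read. Partner A is `[CH2-:2]/[N+:5](C)=[CH:7]/[C:4](C)=O`, which bears C2, C4, N5 and C7, and partner B is `C[C:1]#[C:6]Br`, which bears C1 and C6. In partner A the nitrogen N5 bears a formal positive charge and a methyl group, the methylene carbon C2 bears the formal negative charge, and C7 bears one hydrogen and the acetyl group whose carbonyl carbon is C4. In partner B the triple bond joins C1, which bears a methyl group, and C6, which bears the bromine. The product `C[C:4](=O)[C@@H:7]1[C:1](C)=[C:6](Br)[CH2:2][N:5]1C` is a five-membered ring. C7-C1 forms and C2-C6 forms, C1-C6 drops to a double bond, and N5-C7 drops to a single bond. The whole change reads `C/[N+:5]([CH2-:2])=[CH:7]\[C:4](C)=O.C[C:1]#[C:6]Br>>C[N:5]1[CH2:2][C:6](Br)=[C:1](C)[C@H:7]1[C:4](C)=O`, and the path followed here is the one with the acetyl carbonyl group s-cis to the N5-C7 double bond.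

From this the forecaster reasoned toward the two distances. It reasoned that the methylene end of partner A would carry the greater part of the negative charge and would be the nucleophilic end. The acetyl group was thought to spread charge into the carbonyl, so that its carbon should be the slower end to bond. On partner B the forecaster argued that bromine would pull density away from its own carbon, so a nucleophile should go there. The forecaster concluded that the bond from the methylene carbon would be the shorter of the two at the saddle point. It also thought that the methyl and acetyl groups would meet at the other bond and should hold that one back further.

On the energy, the forecaster judged that a dipole of this kind would be high in energy and should meet only a moderate climb. It thought that the acetyl group would steady the dipole and so should add something to the barrier, and that bromine would help the alkyne only mildly. The forecaster pictured both new bonds as still long at the top of the climb, so it expected the transition state to lie close to the starting side.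

Now the calculation, geometry first. The path runs in one stage, and the saddle point has a single imaginary frequency of 317i cm-1. At the acetyl-bearing end the optimised structure shows a C7-C1 distance of 2.66 Å at the transition state. On this distance, the forecast of 2.55 Å for C7-C1 came out 0.11 Å too short, which counts as a hit. At the methylene end the same structure has a C2-C6 distance of 2.31 Å. The forecast of 2.20 Å for C2-C6 came out 0.11 Å too short, which counts as a hit. For scale, the finished ring has a C7-C1 distance of 1.53 Å at the product end of the path and a C2-C6 distance of 1.51 Å.

How far has the bonding come at that point? A word on the measures: the charges are IAO charges and the bond orders are of Wiberg's kind, in the IAO basis, at B3LYP-D3(BJ)/def2-SVP. By these measures C7-C1 stands at 16% of its change in bond order at the transition state, and C2-C6 stands at 25% of its change in bond order. Within partner B the saddle point keeps a bond order of 2.53 for C1-C6. Over both new bonds, the two forming bonds have made 21% of their change in bond order on average. As for where the saddle point lies on the path, the blind forecast that the transition state would be early holds: this is an early transition state.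

The electrons move in one direction between the molecules: partner A has given up 0.12 e of charge at the transition state.

That leaves the energies. By way of convention, energies are given in electronic energy with zero-point energy at ωB97M-V/def2-TZVP//B3LYP-D3(BJ)/def2-SVP in the gas phase, unless something else is named, and a barrier is counted from the complex of the two partners. Ring closure comes with a -66.6 kcal/mol reaction energy in electronic energy with zero-point energy between the minima at the two ends of the path at ωB97M-V/def2-TZVP//B3LYP-D3(BJ)/def2-SVP in the gas phase. The cost of bending the two molecules into shape can be split up: the 5.6 kcal/mol of electronic energy to distort partner A, the 10.3 kcal/mol of electronic energy to distort partner B and the electronic interaction energy of -14.6 kcal/mol between them add up to the barrier of 1.3 kcal/mol in electronic energy above the separated molecules at B3LYP-D3(BJ)/def2-SVP in the gas phase. The climb that was asked about comes out as a barrier of 11.3 kcal/mol in electronic energy with zero-point energy above the complex of the two partners at ωB97M-V/def2-TZVP//B3LYP-D3(BJ)/def2-SVP in the gas phase. Against that figure, the blind forecast of 12.0 kcal/mol for the barrier in electronic energy with zero-point energy above the complex of the two partners at ωB97M-V/def2-TZVP//B3LYP-D3(BJ)/def2-SVP in the gas phase came out 0.7 kcal/mol too high, which counts as a hit.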